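`CC[S@:6](=O)[O:9][CH2:4][CH:7]=[C:2](C)C`

The reacting atoms at the transition state form a ring of five: S6, O9, C4, C7 and C2. It stands in two reactions, the ethyl member `CC[S@:6](=O)[O:9][CH2:4][CH:7]=[C:2](C)C>>CC[S:6](=O)(=[O:9])[C:2](C)(C)[CH:7]=[CH2:4]` and the cyanomethyl member `C[C:2](C)=[CH:7][CH2:4][O:9][S@@:6](=O)CC#N>>C[C:2](C)([CH:7]=[CH2:4])[S:6](=O)(CC#N)=[O:9]`.

What happens along this ring? In each reactant S6 carries O9, O9 carries C4, C4 is joined to C7, and C7 is double-bonded to C2, which bears two methyl groups. In each product C2 is bound to S6 and keeps its methyl groups, while the double bond now joins C7 and C4. C2-S6 forms and C4-O9 breaks. C7-C4 rises to a double bond, C2-C7 drops to a single bond, and O9-S6 rises to a double bond.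

Where does the difference between the reactions sit? The two differ in one group, the one on S6: ethyl in one member, cyanomethyl in the other. S6 is an atom that gains a bond, and the group stands directly on it. C4-O9 is reached from S6 through O9.

What does this exchange of groups do to the barrier? The setting, unless another is named: electronic energy, ωB97M-V/def2-TZVP//B3LYP-D3(BJ)/def2-SVP, the gas phase, with a barrier measured from the reactant at its lowest located minimum. Between the two groups, from the cyanomethyl member to the ethyl member the barrier in electronic energy above the reactant at its lowest located minimum at ωB97M-V/def2-TZVP//B3LYP-D3(BJ)/def2-SVP in the gas phase goes up by 1.9 kcal/mol, from 32.5 kcal/mol to 34.4 kcal/mol.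

What does the transition state look like in each member? Bond orders are Wiberg bond orders in the IAO basis, at B3LYP-D3(BJ)/def2-SVP. The bond at S6 itself comes up for inspection, and beside it the bond one atom away: has C2-S6 come as far as C4-O9? At the transition state of the cyanomethyl member, C2-S6 is less advanced than C4-O9. With ethyl on S6 in place of cyanomethyl, at the transition state of the ethyl member, C4-O9 is further along than C2-S6.

Do the two members part in how much of each bond's change is done, or in how evenly the two bonds move? The two members are about the same in the mean share of their change in bond order that the two forming and breaking bonds have made, the share of its change in bond order that C2-S6 has made, the share of its change in bond order that C4-O9 has made and the synchronicity, all at the transition state.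

Where on the path does the saddle point lie? The transition state is central in both members.

Where does the step end? Each drawn product has S6 bound to C2 and to both oxygens, with a vinyl end on C2. The reaction energy in electronic energy between the reactant and the product, each at its lowest located minimum at ωB97M-V/def2-TZVP//B3LYP-D3(BJ)/def2-SVP in the gas phase for the cyanomethyl member, -7.3 kcal/mol, is higher than that for the ethyl member, -10.6 kcal/mol.

And the barriers at the geometry's own level? The barrier in electronic energy above the reactant at its lowest located minimum at B3LYP-D3(BJ)/def2-SVP in the gas phase for the cyanomethyl member, 31.7 kcal/mol, and that for the ethyl member, 32.6 kcal/mol, are about the same.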